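`Fc1c(F)c(F)c([C:9]#[N+:5][CH-:6][C:4](C(F)(F)F)=[O:3])c(F)c1F`

A: C9-O3 has to form and nothing has to break, as drawn in `Fc1c(F)c(F)c([C:9]#[N+:5][CH-:6][C:4](C(F)(F)F)=[O:3])c(F)c1F>>Fc1c(F)c(F)c(-[c:9]2[o:3][c:4](C(F)(F)F)[cH:6][n:5]2)c(F)c1F`.

B: What else changes in the drawing?

A: C4-O3 drops to a single bond and C6-C4 gains double-bond character. C9-N5 is drawn triple on the left and stands in the ring on the right.

B: Name the step.

A: The step drawn here, read from left to right, is a ring closure of a C-acyl nitrile ylide to an oxazole.

B: What sits on those atoms?

A: C9 carries the pentafluorophenyl ring, C4 the trifluoromethyl group and C6 one hydrogen. On the left, N5 bears the formal positive charge and C6 the formal negative charge. The oxazole ring of the product has five members.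

B: How close do C9 and O3 stand at the saddle point?

A: The optimised structure has C9-O3 measuring 2.48 Å at the transition state, and the finished ring has C9-O3 measuring 1.36 Å at the product end of the path. For what comes next, bond orders are Wiberg bond orders in the IAO basis and charges are IAO charges, at B3LYP-D3(BJ)/def2-SVP.

B: How far has C9-O3 come at that point, and where do C6-C4, C9-N5 and C4-O3 stand?

A: C9-O3 has made 10% of its change in bond order at the transition state. The same saddle point shows C6-C4 with a bond order of 1.25, C9-N5 with a bond order of 2.16 and C4-O3 with a bond order of 1.63.

B: Where between reactant and product does that put it?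

A: The transition state is early.

B: Do the two closing atoms change charge on the way there?

A: The calculation has a charge of 0.07 e on C9 at the reactant end of the path and a charge of 0.17 e on C9 at the transition state. For the oxygen it has a charge of -0.41 e on O3 at the reactant end of the path and a charge of -0.45 e on O3 at the transition state.

B: How high is the barrier?

A: Unless something else is named, barriers are counted from the minimum at the reactant end of the path and given in electronic energy, in the gas phase, at ωB97M-V/def2-TZVP//B3LYP-D3(BJ)/def2-SVP. One set of structures, the saddle point and the minima on both sides as optimised at B3LYP-D3(BJ)/def2-SVP, gives a barrier in electronic energy above the minimum at the reactant end of the path in the gas phase of 2.0 kcal/mol at B3LYP-D3(BJ)/def2-SVP, 2.5 kcal/mol at M06-2X/6-311+G(d,p), 1.8 kcal/mol at ωB97X-D/6-311+G(d,p), 1.9 kcal/mol at ωB97X-D/def2-TZVP and 0.8 kcal/mol at ωB97M-V/def2-TZVP.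

B: Does a continuum medium move that?

A: Going from the gas phase to the SMD (solvation model based on density) continuum model of acetonitrile at B3LYP-D3(BJ)/def2-SVP, in electronic energy, raises the barrier, counted from the reactant at its lowest located minimum, by 1.2 kcal/mol. Going from the gas phase to a conductor-like polarizable continuum model of acetonitrile at B3LYP-D3(BJ)/def2-SVP, in electronic energy, moves the barrier, counted from the reactant at its lowest located minimum, by 0.9 kcal/mol: the two values count as about the same.

B: Where does the step end?

A: It ends at a reaction energy of -46.3 kcal/mol at ωB97M-V/def2-TZVP//B3LYP-D3(BJ)/def2-SVP in the gas phase, in electronic energy, between the minima at the two ends of the path.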